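`CC(C)(C)OC(=O)[CH:1]=[N+:8]=[N-:3].FC[C:9]#[CH:2]`

Let us start with the ring on the board: five atoms, C1, N8 and N3 from the diazo compound, C9 and C2 from the alkyne. The reaction as drawn is `CC(C)(C)OC(=O)[CH:1]=[N+:8]=[N-:3].FC[C:9]#[CH:2]>>CC(C)(C)OC(=O)[C@@H:1]1[N:8]=[N:3][C:9](CF)=[CH:2]1`. As drawn, from left to right, this step is a 1,3-dipolar cycloaddition of a diazo compound to an alkyne.

Now we read the drawing, atom by atom. On the left, C1 carries one hydrogen and the tert-butyl ester group, and it is doubly bonded to N8, the central nitrogen, which has a formal positive charge. N3 is the terminal nitrogen, with a formal negative charge. In the alkyne, C2 is the terminal carbon with its hydrogen, and C9 carries the fluoromethyl group. On the right the ring is closed. Two bonds form, C1-C2 and N3-C9. C1-N8 drops to a single bond, and C2-C9 is drawn triple on the left and double on the right. The right-hand structure has no formal charges, and C1 now has four single bonds. The ester group stays on C1 and the fluoromethyl group stays on C9, with C2 between them in the ring.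

What stays open for us is the place of the transition state on the path, its height, and how far the forming bonds have come there. We set our terms now. Here the level is B3LYP-D3(BJ)/def2-SVP in the gas phase, energies are told in electronic energy and a barrier is measured from the complex of the two partners, save where something else is named. Also, by bond order is meant the Wiberg bond order in the IAO basis. The path has a single stage.

To follow the path we keep two pairs of atoms in view, C1 with C2 and N3 with C9. 26% into the stretch of the path in which the bonds change, the electronic energy at B3LYP-D3(BJ)/def2-SVP in the gas phase stands at 20.4 kcal/mol above the complex of the two partners; C1-C2 is 2.25 Å long (bond order 0.25), N3-C9 is 2.38 Å long (0.19).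

Where does the transition state lie? The transition state lies at 32% of the stretch of the path in which the bonds change. How high does it stand? The climb comes out as a 21.0 kcal/mol barrier in electronic energy above the complex of the two partners at B3LYP-D3(BJ)/def2-SVP in the gas phase. Beside that stands a 21.0 kcal/mol barrier in electronic energy above the complex of the two partners at ωB97M-V/def2-TZVP//B3LYP-D3(BJ)/def2-SVP in the gas phase. How far have the forming bonds come at this transition state? At the transition state the two forming bonds stand, on average, at 28% of their change in bond order; under 40% counts as early and over 60% as late, so it is early; the per cent of the stretch measures something else, the place on the way.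

On the other side of the saddle point we return to the same two pairs, C1 with C2 and N3 with C9. 74% into the stretch of the path in which the bonds change, the electronic energy at B3LYP-D3(BJ)/def2-SVP in the gas phase stands at 8.3 kcal/mol below the complex of the two partners; C1-C2 is 1.63 Å long (bond order 0.91), N3-C9 is 1.90 Å long (0.74). The path goes on beyond the point at 74% of that stretch: the energy there is still 31.3 kcal/mol above the minimum at the product end of the path. The step has a reaction energy of -39.6 kcal/mol in electronic energy between the minima at the two ends of the path at B3LYP-D3(BJ)/def2-SVP in the gas phase.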